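Reading the drawing from the reacting atoms outward, in `[O:5]=[CH2:7].C=C[CH:3](C)[NH2:9]>>[OH:5][CH3:7].[H]/[N:9]=[C:3](\C)C=C` C3 carries a methyl group, a vinyl group, H3 and the amine nitrogen N9, N9 carries H9 and one further hydrogen, and C7 of formaldehyde carries two hydrogens and the double-bonded O5. The bonds that change in this step: a carbon-hydrogen bond forms, a hydrogen-oxygen bond forms, a carbon-hydrogen bond breaks, a hydrogen-nitrogen bond breaks, a carbon-nitrogen single bond becomes a double bond and a carbon-oxygen double bond becomes a single bond; the members of its class, steps that start from two molecules, drawn from a public data set and recomputed here, share this pattern. The class takes in which changing bonds share an atom and leaves out all else in a structure; in size the members go up to 9 non-hydrogen atoms.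

The two molecules are formaldehyde and a primary amine, and neither carries a formal charge. The amine gives up two hydrogens, one from carbon and one from nitrogen, and formaldehyde takes both. H3 passes from C3 to C7: C3-H3 breaks and C7-H3 forms. H9 passes from N9 to O5: H9-N9 breaks and O5-H9 forms. In the same step C3-N9 rises to a double bond and C7-O5 drops to a single bond. At the saddle point the reacting atoms C3, H3, C7, O5, H9 and N9 form a ring of six atoms. One product is methanol, with three hydrogens on C7 and the former H9 on O5. The other is an imine: C3 now bears no hydrogen, N9 bears one, and the new double bond stands directly beside the vinyl double bond.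

Geometries from B3LYP-D3(BJ)/def2-SVP; on them electronic energies in the gas phase, barriers from the separated molecules. This step's barrier is 23.3 kcal/mol at B3LYP/def2-SVP and 19.1 kcal/mol at B3LYP-D3(BJ)/def2-SVP: it moves by -4.2 kcal/mol. The 47 steps of its class computed alike show -4.5 kcal/mol in the median for that change, eight of ten between -6.1 kcal/mol and -3.6 kcal/mol: this step lies inside that span. For a next step computed alike expect the barrier at B3LYP-D3(BJ)/def2-SVP within 1.6 kcal/mol of its barrier at B3LYP/def2-SVP plus the class's median: it held in eight of ten or more of these steps. With nothing added this step's barriers at B3LYP/def2-SVP and at B3LYP-D3(BJ)/def2-SVP lie 4.2 kcal/mol apart; the class's median added gives a sum of 18.8 kcal/mol, 0.3 kcal/mol away: within the allowance. This step is one of the 47 steps counted.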